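In `C/[CH:2]=[CH:3]/[CH2:7][O:1]/[CH:6]=[CH:5]/c1ccc(C(F)(F)F)cc1>>C[C@H:2]([CH:3]=[CH2:7])[C@@H:5](c1ccc(C(F)(F)F)cc1)[CH:6]=[O:1]`, C2 carries a methyl group and C5 carries a benzene ring bearing a trifluoromethyl group. C5 is doubly bonded to C6, and C6 holds O1. O1 is joined to C7, C7 is joined to C3, and C3 is doubly bonded to C2. As drawn, from left to right, this step is a Claisen-type [3,3]-sigmatropic rearrangement of an allyl vinyl or allyl aryl ether, sulfide or amine. C5-C2 forms and O1-C7 breaks. C6-O1 rises to a double bond and C7-C3 rises to a double bond. C5-C6 drops to a single bond and C3-C2 drops to a single bond. The reacting atoms O1, C6, C5, C2, C3 and C7 form a ring of six atoms, and at the transition state they lie roughly as in the boat form of cyclohexane.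

The forecaster reasoned that the boat would push the methyl group and the aryl group toward one another and raise the barrier. It reasoned that the new bond at C5 would partly disrupt the conjugation of the vinyl ether with the aryl ring. The forecaster expected the aryl group to stabilise negative charge developing on the oxygen-bearing allyl fragment; that effect should partly compensate. The forecaster argued that gaining a carbon-oxygen double bond should be favourable because the carbonyl would be much stronger. Lost conjugation should cost some of that gain.

Unless something else is named, barriers are counted from the reactant at its lowest located minimum and given in electronic energy, in the gas phase, at ωB97M-V/def2-TZVP//B3LYP-D3(BJ)/def2-SVP. The calculation assigns this saddle point a barrier of 34.0 kcal/mol at ωB97M-V/def2-TZVP//B3LYP-D3(BJ)/def2-SVP in the gas phase, in electronic energy, above the reactant at its lowest located minimum. The blind forecast of 31.0 kcal/mol for the barrier in electronic energy above the reactant at its lowest located minimum at ωB97M-V/def2-TZVP//B3LYP-D3(BJ)/def2-SVP in the gas phase proved 3.0 kcal/mol too low.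

The next kind of energy yields a barrier of 32.0 kcal/mol at ωB97M-V/def2-TZVP//B3LYP-D3(BJ)/def2-SVP in the gas phase, in electronic energy with zero-point energy, above the reactant at its lowest located minimum. Enthalpy comes next, with a barrier of 31.8 kcal/mol at ωB97M-V/def2-TZVP//B3LYP-D3(BJ)/def2-SVP in the gas phase, in enthalpy, above the reactant at its lowest located minimum.

The free energy of activation is the difference in free energy between the saddle point and the reactant, the quantity that enters the rate of a step. Its harmonic form comes to a barrier of 33.1 kcal/mol at ωB97M-V/def2-TZVP//B3LYP-D3(BJ)/def2-SVP in the gas phase, in free energy (harmonic, 1 atm), above the reactant at its lowest located minimum. Treating the low modes after Grimme gives a barrier of 32.6 kcal/mol at ωB97M-V/def2-TZVP//B3LYP-D3(BJ)/def2-SVP in the gas phase, in free energy (low modes after Grimme, 1 atm), above the reactant at its lowest located minimum. The change of standard state gives a barrier of 32.6 kcal/mol at ωB97M-V/def2-TZVP//B3LYP-D3(BJ)/def2-SVP in the gas phase, in free energy (low modes after Grimme, 1 M), above the reactant at its lowest located minimum.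

The structures can also stay fixed while the method changes. With the saddle point and the minima on both sides kept as optimised at B3LYP-D3(BJ)/def2-SVP, the barrier in electronic energy above the reactant at its lowest located minimum in the gas phase comes to 27.1 kcal/mol at B3LYP-D3(BJ)/def2-SVP, 30.8 kcal/mol at B3LYP/6-31G(d), 25.4 kcal/mol at B3LYP-D3(BJ)/def2-TZVP, 36.4 kcal/mol at M06-2X/6-31G(d) and 34.0 kcal/mol at ωB97M-V/def2-TZVP. Against the level of the geometries, from B3LYP-D3(BJ)/def2-SVP to M06-2X/6-31G(d)//B3LYP-D3(BJ)/def2-SVP the barrier, counted from the reactant at its lowest located minimum, rises by 9.3 kcal/mol; both barriers are in electronic energy in the gas phase.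

Beyond the saddle point lies the product. The path ends with a -13.1 kcal/mol reaction energy at ωB97M-V/def2-TZVP//B3LYP-D3(BJ)/def2-SVP in the gas phase, in electronic energy, between the minima at the two ends of the path. The blind forecast of -17.0 kcal/mol for the reaction energy in electronic energy between the reactant and the product, each at its lowest located minimum at ωB97M-V/def2-TZVP//B3LYP-D3(BJ)/def2-SVP in the gas phase proved 3.9 kcal/mol too low.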